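What does "the barrier" of this step mean, when several numbers can be quoted for `COC/[N:2]=[C:3](\C)[N:4](C)[C:1](C)=O>>COC[N:2](/[C:3](C)=[N:4]/C)[C:1](C)=O`?

C1-N2 has to form and C1-N4 has to break. C1 is the carbonyl carbon of the acetyl group, which starts on N4, and N4 also carries a methyl group. N2 carries the methoxymethyl group and is double-bonded to C3, which bears a methyl group of its own. On the product side the acetyl group stands on N2, N4-C3 rises to a double bond and C3-N2 drops to a single bond. The step drawn here, read from left to right, is a 1,3-shift of an acyl group between the two nitrogens of an amidine.

Your question splits into several. How high is the climb from the reactant to the saddle point? What happens to that height when the kind of energy changes, when the level of theory changes, and when a continuum surrounds the molecule? Where does the step end?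

What follows is electronic energy at ωB97M-V/def2-TZVP on geometries from B3LYP-D3(BJ)/def2-SVP in the gas phase wherever nothing else is named, with each barrier counted from the reactant at its lowest located minimum. Counted that way, the step has a barrier of 29.3 kcal/mol in electronic energy above the reactant at its lowest located minimum at ωB97M-V/def2-TZVP//B3LYP-D3(BJ)/def2-SVP in the gas phase.

Now let us walk through the kinds of energy, one at a time, for this one saddle point. Zero-point energy comes in to give a barrier of 27.8 kcal/mol in electronic energy with zero-point energy above the reactant at its lowest located minimum at ωB97M-V/def2-TZVP//B3LYP-D3(BJ)/def2-SVP in the gas phase. Going from electronic energy to electronic energy with zero-point energy at B3LYP-D3(BJ)/def2-SVP in the gas phase lowers the barrier, counted from the reactant at its lowest located minimum, by 1.5 kcal/mol.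

The enthalpy of activation is the enthalpy of the saddle point minus that of the reactant: the difference in electronic energy with the zero-point and thermal energies of motion included, along with the pressure-volume term. Enthalpy gives a barrier of 27.8 kcal/mol in enthalpy above the reactant at its lowest located minimum at ωB97M-V/def2-TZVP//B3LYP-D3(BJ)/def2-SVP in the gas phase. Going from electronic energy to enthalpy at B3LYP-D3(BJ)/def2-SVP in the gas phase lowers the barrier, counted from the reactant at its lowest located minimum, by 1.5 kcal/mol.

Free energy in the harmonic treatment gives a barrier of 28.5 kcal/mol in free energy (harmonic, 1 atm) above the reactant at its lowest located minimum at ωB97M-V/def2-TZVP//B3LYP-D3(BJ)/def2-SVP in the gas phase. Going from electronic energy to free energy (harmonic, 1 atm) at B3LYP-D3(BJ)/def2-SVP in the gas phase moves the barrier, counted from the reactant at its lowest located minimum, by 0.8 kcal/mol, which counts as about the same. Treating the low modes after Grimme gives a barrier of 28.0 kcal/mol in free energy (low modes after Grimme, 1 atm) above the reactant at its lowest located minimum at ωB97M-V/def2-TZVP//B3LYP-D3(BJ)/def2-SVP in the gas phase. Going from electronic energy to free energy (low modes after Grimme, 1 atm) at B3LYP-D3(BJ)/def2-SVP in the gas phase lowers the barrier, counted from the reactant at its lowest located minimum, by 1.3 kcal/mol. The standard state comes next. With it changed, the harmonic treatment gives a barrier of 28.5 kcal/mol in free energy (harmonic, 1 M) above the reactant at its lowest located minimum at ωB97M-V/def2-TZVP//B3LYP-D3(BJ)/def2-SVP in the gas phase. The low-mode treatment in that standard state gives a barrier of 28.0 kcal/mol in free energy (low modes after Grimme, 1 M) above the reactant at its lowest located minimum at ωB97M-V/def2-TZVP//B3LYP-D3(BJ)/def2-SVP in the gas phase.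

Now hold the geometries in place and vary the level of theory. The barrier in electronic energy above the reactant at its lowest located minimum in the gas phase, always with the saddle point and the minima on both sides as optimised at B3LYP-D3(BJ)/def2-SVP, comes to 26.9 kcal/mol at B3LYP-D3(BJ)/def2-SVP, 27.7 kcal/mol at B3LYP-D3(BJ)/6-31G(d), 30.9 kcal/mol at M06-2X/6-31G(d), 26.4 kcal/mol at ωB97X-D/def2-SVP and 29.3 kcal/mol at ωB97M-V/def2-TZVP. Each of these can also be set beside the level that produced the geometries. Set against B3LYP-D3(BJ)/def2-SVP, B3LYP-D3(BJ)/6-31G(d)//B3LYP-D3(BJ)/def2-SVP moves the barrier, counted from the reactant at its lowest located minimum, by 0.8 kcal/mol, which counts as about the same, both in electronic energy in the gas phase. Set against B3LYP-D3(BJ)/def2-SVP, M06-2X/6-31G(d)//B3LYP-D3(BJ)/def2-SVP raises the barrier, counted from the reactant at its lowest located minimum, by 4.0 kcal/mol, both in electronic energy in the gas phase. Set against B3LYP-D3(BJ)/def2-SVP, ωB97X-D/def2-SVP//B3LYP-D3(BJ)/def2-SVP moves the barrier, counted from the reactant at its lowest located minimum, by 0.5 kcal/mol, which counts as about the same, both in electronic energy in the gas phase.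

The surrounding medium is the last thing to vary. Going from the gas phase to a conductor-like polarizable continuum model of toluene at B3LYP-D3(BJ)/def2-SVP, in electronic energy, moves the barrier, counted from the reactant at its lowest located minimum, by 0.8 kcal/mol, which counts as about the same. Going from the gas phase to the SMD (solvation model based on density) continuum model of toluene at B3LYP-D3(BJ)/def2-SVP, in electronic energy, moves the barrier, counted from the reactant at its lowest located minimum, by 0.5 kcal/mol, which counts as about the same. Going from the gas phase to a conductor-like polarizable continuum model of acetonitrile at B3LYP-D3(BJ)/def2-SVP, in electronic energy, lowers the barrier, counted from the reactant at its lowest located minimum, by 1.6 kcal/mol. Going from the gas phase to the SMD (solvation model based on density) continuum model of acetonitrile at B3LYP-D3(BJ)/def2-SVP, in electronic energy, moves the barrier, counted from the reactant at its lowest located minimum, by 1.0 kcal/mol, which counts as about the same.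

That leaves the end of the path. The path shows a -2.7 kcal/mol reaction energy in electronic energy between the minima at the two ends of the path at B3LYP-D3(BJ)/def2-SVP in the gas phase. The step has a -2.2 kcal/mol reaction energy in electronic energy between the minima at the two ends of the path at ωB97M-V/def2-TZVP//B3LYP-D3(BJ)/def2-SVP in the gas phase.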